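How can one step have several barriers, and which number is "the barrier"?

Take the bonds of `c12c[n:3]ccc1nnc(n2)-c1nccnc1.[CH2:2](c1ccc(F)cc1)[Br:5]>>[n+:3]1(ccc2c(c1)nc(nn2)-c1nccnc1)[CH2:2]c1ccc(F)cc1.[Br-:5]`: N3-C2 forms and C2-Br5 breaks. N3 is a ring nitrogen of the substrate, C2 is the methylene carbon of the fluorobenzyl bromide, and Br5 is the bromine on that carbon.

The drawing shows an SN2 attack on an alkyl halide by the ring nitrogen of a pyridine-type heteroarene.

In the product, N3 carries the fluorobenzyl group and a formal positive charge, and Br5 stands alone as bromide. The connections elsewhere in the two molecules are the same on both sides. All of this comes from the drawings. They leave three questions open. How high is the saddle point between the two sides? What happens to that height when the kind of energy changes? And from where is the height counted?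

We need one convention for the numbers: the zero is the isolated molecules, with gas-phase electronic energy, save where noted.

A neural network potential named OrbMol v2 yielded both energies and geometries.

Begin with the plain number. The saddle point of this step carries a 27.5 kcal/mol barrier, in electronic energy, above the separated molecules. A single initial conformer stands behind the barrier.

Now keep the same saddle point and change the kind of energy. One term needs explaining here. Treating low modes after Grimme places each vibration's entropy between that of a harmonic oscillator and that of a free rotor, closer to the rotor the softer the vibration, while zero-point energy and enthalpy stay harmonic.

In free energy (low modes after Grimme, 1 atm and 298 K), the barrier from the separate molecules stands 14.2 kcal/mol higher than in electronic energy. The step then carries a 41.7 kcal/mol barrier, in free energy, above the separated molecules.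

That leaves the third question, the zero of the count. With two partners, there are two places to put it: the molecules apart, or the two partners lying together as one unit.

The electronic barrier is 4.7 kcal/mol higher from the partners' complex than from the isolated molecules. On this second count, the saddle point carries a 32.2 kcal/mol barrier, in electronic energy, above the partners' complex. Its counterpart is a 33.8 kcal/mol barrier, in free energy, above the complex of the two partners. The potential imitates ωB97M-V in def2-TZVPD.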